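The (methoxycarbonyl)methyl member is drawn as `COC(=O)C[C:4]1=[C:3](C)[CH2:5][S:6](=O)(=O)[CH2:9]1>>COC(=O)C[C:4]([C:3](C)=[CH2:5])=[CH2:9].O=[S:6]=O`, and the methoxy member as `CO[C:4]1=[C:3](C)[CH2:5][S:6](=O)(=O)[CH2:9]1>>CO[C:4]([C:3](C)=[CH2:5])=[CH2:9].O=[S:6]=O`. Read from left to right, both reactions drawn here are of one class: each is a cheletropic loss of sulfur dioxide from a 3-sulfolene to a diene. The two structures differ at one position, C4: the (methoxycarbonyl)methyl member bears there a methylene linked to a methyl ester, and the methoxy member bears an oxygen linked to a methyl group. Everything else in the two reactants is the same. Each reactant is a five-membered ring running C4, C3, C5, S6, C9 and back to C4, with a double bond between C3 and C4, a methyl group on C3, and two oxygen atoms doubly bonded to S6. Both reactions break the same two bonds, C5-S6 and C9-S6, and no new link between separate atoms forms. C5-C3 and C4-C9 each rise to a double bond, and C3-C4 drops to a single bond. C4, the atom that bears the changed group, belongs to two of these bonds; it is directly bonded to C9, which loses S6, and holds no bond to S6 itself. The products of each reaction are sulfur dioxide, which carries S6 away, and an open-chain diene with methylene ends at C5 and C9, the methyl group still on C3 and the changed group still on C4.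

Every barrier below is an electronic energy in the gas phase; two barriers that lie 1.0 kcal/mol or less apart count as too close to call; one set of geometries, from B3LYP-D3(BJ)/def2-SVP, serves both levels; a barrier means, for both members, the height above the reactant at its lowest located minimum. At B3LYP-D3(BJ)/def2-SVP the calculation gives 18.7 kcal/mol for the (methoxycarbonyl)methyl member and 17.9 kcal/mol for the methoxy member, a gap of 0.8 kcal/mol: too close to call. At B3LYP-D3(BJ)/def2-TZVP, the (methoxycarbonyl)methyl member has a barrier of 24.9 kcal/mol and the methoxy member one of 23.3 kcal/mol: the methoxy member has the lower barrier, by 1.6 kcal/mol. With the change of level the (methoxycarbonyl)methyl member's barrier moves by +6.2 kcal/mol and the methoxy member's by +5.4 kcal/mol; the methoxy member's barrier less the (methoxycarbonyl)methyl member's makes a gap of -0.8 kcal/mol before the change and of -1.6 kcal/mol after, a move of 0.8 kcal/mol. Over 397 counted pairs, made of 293 reactions of this class, the sizes of the moves have these medians: 5.1 kcal/mol for a barrier, 0.5 kcal/mol for a gap; for eight of ten gaps the move is 1.2 kcal/mol or less; where the gap is called at B3LYP-D3(BJ)/def2-SVP, in 225 pairs, the order holds at B3LYP-D3(BJ)/def2-TZVP in 183, turns in none and is too close to call in 42; this pair is one of those counted. Turning to a further pair of the class, carry the gap over from B3LYP-D3(BJ)/def2-SVP to B3LYP-D3(BJ)/def2-TZVP unchanged and allow 1.2 kcal/mol, which covers eight cases of ten; a barrier by itself moves by 5.1 kcal/mol in the median, at least twice as far as a gap (0.5 kcal/mol); these numbers leave aside how near either level comes to the truth. This pair's gap moves by 0.8 kcal/mol, within the allowance of 1.2 kcal/mol; the order of the two is too close to call at B3LYP-D3(BJ)/def2-SVP and called at B3LYP-D3(BJ)/def2-TZVP, with the methoxy member the lower.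

How often such an estimate holds was counted on some computed cases of the class; for further cases it may hold less often.

Outside that comparison, on the same geometries, the more reliable ωB97M-V/def2-TZVP gives barriers of 33.3 kcal/mol for the (methoxycarbonyl)methyl member and 31.4 kcal/mol for the methoxy member.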